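`CC(=O)[C:9]1=[CH:1][CH:7]=[CH:2][C@H:8]1[Si:3](C)(C)C>>CC(=O)[C:9]1=[CH:8][C@H:2]([Si:3](C)(C)C)[CH:7]=[CH:1]1`

`C[Si:3](C)(C)[C@@H:8]1[CH:2]=[CH:7][CH:1]=[C:9]1F>>C[Si:3](C)(C)[C@H:2]1[CH:8]=[C:9](F)[CH:1]=[CH:7]1`

As drawn, from left to right, either reaction is a [1,5]-sigmatropic shift of a silyl group around a cyclopentadiene ring.

Notes to self, the constant part: in the acetyl member and the fluoro member alike, the skeleton is a five-membered carbon ring with two double bonds and a trimethylsilyl group on its one saturated ring carbon. The labels run the same way in both. Going round the ring: C8, C2, C7, C1, C9, then back to C8. In each reactant, Si3 is attached to C8, which also carries a hydrogen, and the drawn double bonds are C2-C7 and C1-C9. One bond forms, Si3-C2, and one bond breaks, Si3-C8. C2-C7 and C1-C9 each drop to a single bond, while C8-C9 and C7-C1 each rise to a double bond. The one group that changes is the one on C9: an acetyl group in the acetyl member, a fluorine atom in the fluoro member. C9 makes and breaks no bond to silicon. It is bonded directly to C8, the atom that loses Si3, and lies two ring bonds from C2, the atom that takes it up. In each product, C2 is the saturated ring carbon, with silicon and a hydrogen on it, and the group on C9 now stands on the C8-C9 double bond.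

Both members' barriers are counted from the reactant at its lowest located minimum; all barriers here come from one level, B3LYP-D3(BJ)/def2-SVP, in the gas phase; two barriers that lie 1.0 kcal/mol or less apart count as too close to call; each structure is optimised at B3LYP-D3(BJ)/def2-SVP, and the harmonic frequencies are computed on it at the same level; a free energy here means 298.15 K and an ideal gas at 1 atm for every molecule.

The acetyl member's barrier stands at 14.6 kcal/mol and the fluoro member's at 16.8 kcal/mol in electronic energy: the acetyl member has the lower barrier, by 2.2 kcal/mol.

The acetyl member comes to a barrier of 15.1 kcal/mol in free energy, the fluoro member to one of 17.5 kcal/mol: the two lie 2.4 kcal/mol apart, and the acetyl member has the lower barrier.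

The change from electronic energy to free energy moves the acetyl member's barrier by +0.5 kcal/mol and the fluoro member's by +0.7 kcal/mol; with its sign, as the fluoro member's barrier less the acetyl member's, the gap reads +2.2 kcal/mol and then +2.4 kcal/mol: a move of 0.2 kcal/mol.

Over 132 counted pairs, made of 107 reactions of this class, the sizes of the moves have these medians: 0.5 kcal/mol for a barrier, 0.3 kcal/mol for a gap; for eight of ten gaps the move is 0.6 kcal/mol or less; the order that is called in electronic energy, in 98 pairs, stands in free energy in 93, is turned round in none and is too close to call in 5; this pair is one of those counted.

For a further pair of this class, the gap in electronic energy stands for the gap in free energy, give or take 0.6 kcal/mol in eight cases of ten; a single barrier moves further, though by less than twice as much: 0.5 kcal/mol in the median against 0.3 kcal/mol; these numbers are on the change of the kind of energy alone, not on how true the harmonic treatment is.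

For this pair the gap's move is 0.2 kcal/mol: within the 0.6 kcal/mol that covers eight cases of ten; and the order stands: the lower barrier is the acetyl member's in electronic energy and in free energy.

How often such an estimate holds was counted on some computed cases of the class; for further cases it may hold less often.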